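`COC(=O)[C:5](S(C)(=O)=O)=[N+:7]=[N-:9].N#C[C:2](C#N)=[CH2:6]>>COC(=O)[C@@:5]1(S(C)(=O)=O)[N:7]=[N:9][CH2:6][C:2]1(C#N)C#N`

`CC[C:5](C(=O)OC)=[N+:7]=[N-:9].N#C[C:2](C#N)=[CH2:6]>>CC[C@:5]1(C(=O)OC)[N:7]=[N:9][CH2:6][C:2]1(C#N)C#N`

One class holds both reactions shown: taken from left to right as drawn, either one is a 1,3-dipolar cycloaddition of a diazo compound to an alkene.

Same in both reactions: the left-hand side holds a diazo compound and one alkene, and that alkene is identical, a methylene carbon C6 doubly bonded to C2, with two cyano groups on C2. The diazo carbon is C5, bonded to N7, which is bonded to the terminal N9; N7 is drawn with a formal plus charge, N9 with a formal minus charge. C5 also carries a methyl ester group in both the methylsulfonyl member and the ethyl member. The right-hand side of each is one molecule, a five-membered ring of C5, N7, N9, C6 and C2. Two bonds are new on the right: C5-C2 forms and N9-C6 forms. C5-N7 drops to a single bond, and C2-C6 drops to a single bond. The formal charges on N7 and N9 are gone. The one changed group is the second substituent on C5: the methylsulfonyl member has a methylsulfonyl group there, bonded through its sulfur, and the ethyl member has an ethyl group. On the left-hand side that group sits on C5, an atom whose bonds change. On the right-hand side it is still on C5, now a ring carbon bonded to N7 and C2 and carrying the ester group as well.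

The four reaction energies are electronic energies, computed at B3LYP-D3(BJ)/def2-SVP; which member has the lower, that is the more negative, reaction energy is said only for differences above 1.0 kcal/mol; the structures of reactants and products were optimised once, in the gas phase, and both media use them; a reaction energy is, for both members, the difference between the separate, relaxed molecules of the two sides, left-hand side subtracted from right-hand side. In the gas phase the methylsulfonyl member shows a reaction energy of -19.4 kcal/mol, the ethyl member one of -19.8 kcal/mol, 0.4 kcal/mol from each other: no lower member is named. In a conductor-like polarizable continuum model of acetonitrile, -16.4 kcal/mol is computed as the reaction energy of the methylsulfonyl member, -18.0 kcal/mol as that of the ethyl member; the ethyl member's reaction energy is the lower of the two, by 1.6 kcal/mol. The ethyl member's reaction energy less the methylsulfonyl member's equals the energy of an exchange on paper, in which the ethyl member's reaction runs forwards and the methylsulfonyl member's backwards. The step from the gas phase to the conductor-like model of acetonitrile changes the reaction energy of the methylsulfonyl member by +3.0 kcal/mol and that of the ethyl member by +1.8 kcal/mol; that takes the difference from -0.4 kcal/mol to -1.6 kcal/mol: a change of 1.2 kcal/mol. For this class the count runs over 132 pairs, which draw on 150 reactions: this change of medium shifts a reaction energy by 1.6 kcal/mol and the difference within a pair by 0.6 kcal/mol, median sizes; in eight pairs out of ten the difference changes by at most 1.3 kcal/mol; for the 92 pairs that can be ranked in the gas phase, the ranking in the conductor-like model of acetonitrile is the same in 84, reversed in none and too close to call in 8; the pairs counted for the class include this pair. Given a further pair from this class, the difference in the gas phase is kept as the estimate in the conductor-like model of acetonitrile, with 1.3 kcal/mol either way covering eight cases out of ten; of the 92 ranked pairs the ranking survives in 84; a difference changes by 0.6 kcal/mol in the median, a reaction energy on its own shifts by 1.6 kcal/mol: at least twice as much; the accuracy of the continuum model is not what these counts test. This pair: a change of 1.2 kcal/mol in the difference, within the 1.3 kcal/mol that covers eight pairs in ten; no ranking can be given in the gas phase; in the conductor-like model of acetonitrile the ethyl member is the lower.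

How often such an estimate holds was counted on some computed cases of the class; for further cases it may hold less often.

On the same geometries the more reliable ωB97M-V/def2-TZVP gives gas-phase reaction energies of -20.3 kcal/mol for the methylsulfonyl member and -27.1 kcal/mol for the ethyl member. By those values the ethyl member has the lower reaction energy.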